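On the board we have `Brc1ccc([CH2:4][OH:5])cc1.COC[CH:9]=[O:1]>>Brc1ccc([CH:4]=[O:5])cc1.COC[CH2:9][OH:1]`. Let us start with what sits around the reacting atoms. C4 carries the bromophenyl ring, the hydroxyl oxygen O5 and H4. C9 is an aldehyde carbon, double-bonded to O1, and beside it stands a methylene group bearing a methoxy group. The drawing tells us what has to change. H4-C4 breaks and H4-C9 forms, while O5-H5 breaks and H5-O1 forms. C4-O5 rises to a double bond and C9-O1 drops to a single bond.

As drawn, from left to right, this step is an uncatalysed transfer of two hydrogens from an alcohol to a carbonyl group.

What should such a step cost, judging from the structures alone? The forecaster pictured H4 crossing as a hydride between two carbons that share no bond. The forecaster reasoned that no metal or acid stands by to polarise the carbonyl. The forecaster thought the bromophenyl ring should spread the charge building on C4 and make H4 somewhat more mobile. The forecaster judged that the methoxymethyl group should make C9 slightly more eager for a hydride. The forecaster concluded that these effects would trim the cost of a bare alcohol-plus-aldehyde exchange. For the overall balance, the forecaster reasoned that the aldehyde formed should gain from conjugation with the ring. The forecaster thought the aldehyde consumed should suffer from the withdrawing group next to its carbonyl. Both factors should favour the products.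

Now we want numbers. Here the level is ωB97M-V/def2-TZVP//B3LYP-D3(BJ)/def2-SVP in the gas phase, energies are told in electronic energy and a barrier is measured from the separated molecules, save where something else is named. The calculation finds a 22.1 kcal/mol barrier at ωB97M-V/def2-TZVP//B3LYP-D3(BJ)/def2-SVP in the gas phase, in electronic energy, above the separated molecules. As for the height of that saddle point, the blind forecast of 38.0 kcal/mol for the barrier in electronic energy above the separated molecules at ωB97M-V/def2-TZVP//B3LYP-D3(BJ)/def2-SVP in the gas phase was 15.9 kcal/mol too high.

Let us walk along the kinds of energy. The zero-point term leaves us with a 19.5 kcal/mol barrier at ωB97M-V/def2-TZVP//B3LYP-D3(BJ)/def2-SVP in the gas phase, in electronic energy with zero-point energy, above the separated molecules. Moving on to enthalpy, we write down an 18.7 kcal/mol barrier at ωB97M-V/def2-TZVP//B3LYP-D3(BJ)/def2-SVP in the gas phase, in enthalpy, above the separated molecules. Free energy is the next entry on the board, and there we read a 32.4 kcal/mol barrier at ωB97M-V/def2-TZVP//B3LYP-D3(BJ)/def2-SVP in the gas phase, in free energy (harmonic, 1 atm), above the separated molecules. Treating the low modes differently, we arrive at a 33.5 kcal/mol barrier at ωB97M-V/def2-TZVP//B3LYP-D3(BJ)/def2-SVP in the gas phase, in free energy (low modes after Grimme, 1 atm), above the separated molecules.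

The standard state is the reference concentration at which each dissolved species is counted when a free energy is quoted. Under the other standard state we write a 30.5 kcal/mol barrier at ωB97M-V/def2-TZVP//B3LYP-D3(BJ)/def2-SVP in the gas phase, in free energy (harmonic, 1 M), above the separated molecules. With the low-mode treatment as well, we have a 31.6 kcal/mol barrier at ωB97M-V/def2-TZVP//B3LYP-D3(BJ)/def2-SVP in the gas phase, in free energy (low modes after Grimme, 1 M), above the separated molecules.

All of these counts start from the separated molecules. A second starting point is open to us. From it we read a 32.7 kcal/mol barrier at ωB97M-V/def2-TZVP//B3LYP-D3(BJ)/def2-SVP in the gas phase, in electronic energy, above the complex of the two partners. How far apart do the two zeros sit? Counted from the complex of the two partners the barrier in electronic energy at B3LYP-D3(BJ)/def2-SVP in the gas phase is 14.3 kcal/mol higher than counted from the separated molecules. Keep basis-set superposition in mind: with a double-zeta basis, partners that sit close use each other's basis functions, so the complex and the saddle point both come out a few kcal/mol too low relative to the separated molecules.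

We end on where the step leads. The calculation reports a -7.0 kcal/mol reaction energy at ωB97M-V/def2-TZVP//B3LYP-D3(BJ)/def2-SVP in the gas phase, in electronic energy, between the separate, relaxed molecules of the two sides. On that balance, the blind forecast of -4.0 kcal/mol for the reaction energy in electronic energy between the separate, relaxed molecules of the two sides at ωB97M-V/def2-TZVP//B3LYP-D3(BJ)/def2-SVP in the gas phase was 3.0 kcal/mol too high. The path carries a -1.1 kcal/mol reaction energy at ωB97M-V/def2-TZVP//B3LYP-D3(BJ)/def2-SVP in the gas phase, in electronic energy, between the minima at the two ends of the path. It also carries a -1.1 kcal/mol reaction energy at B3LYP-D3(BJ)/def2-SVP in the gas phase, in electronic energy, between the minima at the two ends of the path.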